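The formyl member is drawn as `[CH:4]#[N+:1][O-:9].C[C:8](C)=[CH:5]C=O>>C[C:8]1(C)[CH:4]=[N:1][O:9][C@H:5]1C=O`, and the acetoxymethyl member as `[CH:4]#[N+:1][O-:9].CC(=O)OC[CH:5]=[C:8](C)C>>CC(=O)OC[C@H:5]1[O:9][N:1]=[CH:4][C:8]1(C)C`. The pair shown is made of two reactions of a single class: from left to right as drawn, a 1,3-dipolar cycloaddition of a nitrile oxide to an alkene each time.

Both members share one left-hand molecule, the nitrile oxide, in which C4 carries a hydrogen and a triple bond to N1, N1 carries a formal positive charge, and O9 carries a formal negative charge. The alkene partner in each member has a double bond C8-C5 with two methyl groups on C8. On the right-hand side of each member these two molecules are one molecule containing a five-membered ring. The ring runs from C4 through N1, O9 and C5 to C8 and back to C4. The right-hand side has two bonds that the left-hand side has not: C4-C8 and O9-C5. No link between two atoms is gone as drawn, but C8-C5 drops to a single bond, C4-N1 drops to a double bond, and the formal charges on N1 and O9 are gone. The one group that is changed sits on C5, on both sides of each reaction. In the formyl member its carbonyl carbon is bonded directly to C5. In the acetoxymethyl member a methylene carbon is bonded to C5, and the ester oxygen and the acetyl carbonyl lie further off.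

A reaction energy is, for both members, the difference between the separate, relaxed molecules of the two sides, left-hand side subtracted from right-hand side; the structures of reactants and products were optimised once, at B3LYP-D3(BJ)/def2-SVP, and both levels use them; lower means more negative or less positive, and a lower member is named only where the two differ by more than 1.0 kcal/mol; neither the kind of energy nor the medium changes: each number is an electronic reaction energy in the gas phase. At B3LYP/def2-SVP the reaction energy of the formyl member is -28.2 kcal/mol and that of the acetoxymethyl member -34.9 kcal/mol: a difference of 6.7 kcal/mol, and the acetoxymethyl member lies lower. For the reaction energy at B3LYP-D3(BJ)/def2-SVP the calculation returns -34.3 kcal/mol for the formyl member and -40.8 kcal/mol for the acetoxymethyl member: the acetoxymethyl member is lower in reaction energy by 6.5 kcal/mol. The acetoxymethyl member's reaction energy less the formyl member's equals the energy of an exchange on paper, in which the acetoxymethyl member's reaction runs forwards and the formyl member's backwards. The step from B3LYP/def2-SVP to B3LYP-D3(BJ)/def2-SVP changes the reaction energy of the formyl member by -6.1 kcal/mol and that of the acetoxymethyl member by -5.9 kcal/mol; the difference was -6.7 kcal/mol and becomes -6.5 kcal/mol: a change of 0.2 kcal/mol. The count for this class covers 865 pairs built from 961 reactions: a pair's difference changes by a median of 0.6 kcal/mol, against 7.4 kcal/mol for a reaction energy alone, both as sizes; in eight pairs out of ten the change is 1.3 kcal/mol or less; 597 pairs can be ranked at B3LYP/def2-SVP, and at B3LYP-D3(BJ)/def2-SVP the ranking is unchanged in 528, reversed in 8 and lost, as too close, in 61; that count includes this pair. On a further pair from this class, take the difference at B3LYP-D3(BJ)/def2-SVP to be its value at B3LYP/def2-SVP: within 1.3 kcal/mol of that value eight times out of ten; the ranking is kept in 528 of 597 ranked pairs; one reaction energy alone shifts by 7.4 kcal/mol in the median, at least double the 0.6 kcal/mol of a difference; the 1.3 kcal/mol reflects how the differences scatter, not how accurate either level is. This pair's own difference changes by 0.2 kcal/mol between the two settings, within the rule's 1.3 kcal/mol; the ranking is the same both times: the acetoxymethyl member lies lower at B3LYP/def2-SVP and at B3LYP-D3(BJ)/def2-SVP.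

How often such an estimate holds was counted on some computed cases of the class; for further cases it may hold less often.

On the same geometries the more reliable ωB97M-V/def2-TZVP gives reaction energies of -43.7 kcal/mol for the formyl member and -47.9 kcal/mol for the acetoxymethyl member.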